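Question: for the ring closure of `[CH2:5]=[C:9]=CC/[C:2](N)=[CH:4]/[CH3:1]` to `C=CC1(N)CC=C1C`, how does the computed barrier differ among the levels applied to the same optimised structures?

Two bonds have to be made and one has to be broken. C5-H1 forms, C2-C9 forms, and C1-H1 breaks. The labelled equation `N/[C:2](CC=[C:9]=[CH2:5])=[CH:4]\[CH3:1]>>N[C:2]1([CH:4]=[CH2:1])CC=[C:9]1[CH3:5]` lets each change be traced. H1 begins on the methyl carbon C1, which hangs on C4 of the amino-substituted double bond. C9 is the middle carbon of the allene and C5 is its methylene end. As H1 passes to C5, that methylene end becomes a methyl group. C5-C9 drops to a single bond. C2-C4 drops to a single bond, while C1-C4 rises to a double bond, so a vinyl group is left on C2. C2 keeps its amino group and acquires a bond to C9. The product as drawn therefore holds a four-membered carbon ring with one double bond in it. At the saddle point the reacting atoms C1, H1, C5, C9, C2 and C4 form a ring of six atoms.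

The saddle point and the minima on both sides of it were optimised at B3LYP-D3(BJ)/def2-SVP in the gas phase. The other levels are single points on those structures. How high is the barrier for this hydrogen transfer with ring closure? What does the dispersion term contribute to it? What does a change of level do to it?

An energy needs a convention, which is the following: barriers are counted from the minimum at the reactant end of the path; unless something else is named they are given in electronic energy, in the gas phase, at B3LYP-D3(BJ)/def2-SVP.

The shifts are taken up ahead of the barriers. For the dispersion correction, at B3LYP-D3(BJ)/def2-SVP, in electronic energy, the D3(BJ) dispersion term lowers the barrier, counted from the minimum at the reactant end of the path, by 2.9 kcal/mol. For the other level, in electronic energy in the gas phase, the change from B3LYP-D3(BJ)/def2-SVP to M06-2X/def2-TZVP//B3LYP-D3(BJ)/def2-SVP raises the barrier, counted from the minimum at the reactant end of the path, by 5.4 kcal/mol.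

Now the barriers themselves, in the same order of levels: keeping the structures of the saddle point and of the minima on both sides as B3LYP-D3(BJ)/def2-SVP gave them, the barrier in electronic energy above the minimum at the reactant end of the path in the gas phase is 48.4 kcal/mol at B3LYP-D3(BJ)/def2-SVP, 51.3 kcal/mol at B3LYP/def2-SVP and 53.9 kcal/mol at M06-2X/def2-TZVP.

What remains is the energy balance between the open-chain reactant and the cyclic product. At the level of the geometry the calculation finds a reaction energy in electronic energy between the minima at the two ends of the path at B3LYP-D3(BJ)/def2-SVP in the gas phase that comes to 0.3 kcal/mol. With the dispersion term left out there is a reaction energy in electronic energy between the minima at the two ends of the path at B3LYP/def2-SVP//B3LYP-D3(BJ)/def2-SVP in the gas phase that comes to 1.4 kcal/mol. The remaining single point yields a reaction energy in electronic energy between the minima at the two ends of the path at M06-2X/def2-TZVP//B3LYP-D3(BJ)/def2-SVP in the gas phase that comes to 0.1 kcal/mol.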